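`N#C[C:9]1(C#N)[CH2:3][N:2]1c1ccncc1>>N#C[C-:9](C#N)[N+:2](c1ccncc1)=[CH2:3]`

`N#C[C:9]1(C#N)[CH2:3][N:2]1c1c(F)c(F)c(F)c(F)c1F>>N#C[C-:9](C#N)[N+:2](c1c(F)c(F)c(F)c(F)c1F)=[CH2:3]`

The two reactions drawn here belong to one class: read from left to right, each is a ring opening of an aziridine to an azomethine ylide.

One swap separates the two drawings: the 4-pyridyl member carries a pyridine ring on N2, joined through the carbon opposite the ring nitrogen, and the pentafluorophenyl member carries a benzene ring there, with fluorine on each of the other five carbons. Everything else in the two starting molecules is identical. Each is an aziridine, a three-membered ring of one nitrogen and two carbons. N2 is the ring nitrogen. C3 is a plain methylene carbon with two hydrogens. C9 is the other ring carbon, and it bears two cyano groups.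

In both members, C9-C3 breaks and the ring opens. No bond forms between atoms that were apart. N2-C3 rises to a double bond. The link between N2 and C9 remains a single bond.

The changed group sits directly on N2. That atom is bonded to both ends of the breaking bond and is also one end of the new double bond, so the group stands on a reacting atom, one bond away from C3 and from C9. The pyridine nitrogen and the fluorines stand on the outer ring, away from the reacting atoms, and the drawing leaves them untouched.

Each product is an open chain of three atoms, C3, N2 and C9: the azomethine ylide. C3 is a methylene end, double-bonded to N2. N2 carries a formal plus charge and keeps its aryl ring. C9 carries a formal minus charge and keeps both cyano groups.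

Which barrier is the lower is said only for gaps over 1.0 kcal/mol; a barrier means, for both members, the height above the reactant at its lowest located minimum; every barrier below is an electronic energy at B3LYP-D3(BJ)/def2-SVP; each structure is the one optimised in the gas phase, and the solvent model is laid on it by a single point.

The 4-pyridyl member comes to a barrier of 25.2 kcal/mol in the gas phase, the pentafluorophenyl member to one of 29.2 kcal/mol, a gap of 4.0 kcal/mol with the 4-pyridyl member as the lower.

The barriers in a conductor-like polarizable continuum model of acetonitrile are 23.1 kcal/mol for the 4-pyridyl member and 26.1 kcal/mol for the pentafluorophenyl member; the gap is 3.0 kcal/mol, and the lower barrier is the 4-pyridyl member's.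

The change from the gas phase to the conductor-like model of acetonitrile moves the 4-pyridyl member's barrier by -2.1 kcal/mol and the pentafluorophenyl member's by -3.1 kcal/mol; the gap between the two, counted as the pentafluorophenyl member's barrier less the 4-pyridyl member's, changes from +4.0 kcal/mol to +3.0 kcal/mol, by 1.0 kcal/mol.

Among 90 counted pairs that 50 reactions of the class form, a barrier's move has a median size of 2.1 kcal/mol, a gap's move one of 0.2 kcal/mol, and eight of ten gaps move by no more than 0.4 kcal/mol; 16 of the pairs have a gap that is called in the gas phase: in the conductor-like model of acetonitrile the order is kept in 14 of these, turned round in none and too close to call in 2; this pair is one of those counted.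

As for a further pair of this class, the gap in the gas phase stands for the gap in the conductor-like model of acetonitrile, give or take 0.4 kcal/mol in eight cases of ten; a barrier by itself moves by 2.1 kcal/mol in the median, at least twice as far as a gap (0.2 kcal/mol); how true the continuum model is lies outside these numbers.

This pair's own move of the gap, 1.0 kcal/mol, lies beyond the 0.4 kcal/mol of eight in ten; the pair's order holds: the 4-pyridyl member has the lower barrier in the gas phase and in the conductor-like model of acetonitrile.

How often such an estimate holds was counted on some computed cases of the class; for further cases it may hold less often.

Outside that comparison, on the same geometries, the more reliable ωB97M-V/def2-TZVP gives gas-phase barriers of 33.5 kcal/mol for the 4-pyridyl member and 38.5 kcal/mol for the pentafluorophenyl member.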